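Which groups sit on the reacting atoms? One partner, `[CH:5]#[N+:3][NH-:4]`, is a chain of three heavy atoms. C5 carries one hydrogen and is triply bonded to N3, N3 bears the formal positive charge, and N4 at the far end carries one hydrogen and the formal negative charge. The other partner, `CN(C)[CH:8]=[CH2:7]`, has a single carbon-carbon double bond, C7-C8. C7 is a methylene end with two hydrogens, and C8 carries one hydrogen and a dimethylamino group, attached through its nitrogen.

Which atoms are joined in the product? It is drawn as `CN(C)[C@@H:8]1[NH:4][N:3]=[CH:5][CH2:7]1`, and it holds a ring of five atoms. Reading round that ring, C8 is bonded to N4, N4 to N3, N3 to C5, C5 to C7, and C7 back to C8. The two ends of the chain have thus each met one end of the double bond: C5 is joined to the methylene carbon C7, and N4 is joined to C8, the carbon with the dimethylamino group.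

What has become of each atom as drawn? The product bears no formal charges. N4 still has its hydrogen and now has bonds to N3 and C8. N3 has no hydrogen and is doubly bonded to C5, which still has its one hydrogen. C7 is a ring methylene, and C8 is now a stereocentre, bonded to N4, C7, the dimethylamino nitrogen and one hydrogen.

How many new bonds does the step make? Two bonds form, and both belong to the same step. At its transition state the reacting atoms C5, N3, N4, C8 and C7 form a ring of five atoms.

How high is the saddle point of this step, and how much does that figure differ from one set of single points to another? No structure was relaxed in a solvent: each number there rests on single points at the gas-phase geometries and is set against the gas phase; energies are electronic, at B3LYP-D3(BJ)/def2-SVP, the barrier counted from the complex of the two partners; 0.5 kcal/mol or less counts as about the same. For this ring closure the calculation finds a barrier of 7.6 kcal/mol in the gas phase. The conductor-like model raises the barrier by 0.4 kcal/mol in acetonitrile and raises it by 0.2 kcal/mol in toluene: both count as about the same as in the gas phase. SMD lowers the barrier by 0.4 kcal/mol in acetonitrile and lowers it by 0.3 kcal/mol in toluene: both count as about the same as in the gas phase. The two continuum models part most for acetonitrile: SMD gives a barrier 0.8 kcal/mol lower than the conductor-like model.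

Which atoms take part in these bond changes? Charges are IAO charges. The labelled atoms are C5, N3 and N4 of the chain and C7 and C8 of the double bond; at them C5-C7 and N4-C8 form, C5-N3 drops to a double bond and C7-C8 drops to a single bond. The labelled atoms bear 0.18 e less charge, whatever its sign, at the transition state than at the reactant end of the path. Take 100 steps computed alike whose labelled atoms bear over 0.10 e less charge, signs aside, at the transition state: acetonitrile in the conductor-like model lowers the barrier in 31 of them, leaves it about the same in 35 and raises it in 34; this step is among the 35 with about the same barrier; in SMD acetonitrile leaves this step's barrier about the same.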